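`C/[CH:3]=[C:6](/C)[C:9](=[O:2])[NH:5]O`

What has to be known before a barrier for this step can be quoted? To begin, which atoms take part. At the saddle point the reacting atoms form a ring of four: N5, C3, C6 and C9. The reactant `C/[CH:3]=[C:6](/C)[C:9](=[O:2])[NH:5]O` carries N5 on the carbonyl carbon C9, which is joined to C6, and C6 is drawn with a double bond to C3. The product is `C[CH:3]([C:6](C)=[C:9]=[O:2])[NH:5]O`. Reading one structure against the other, N5-C3 forms and N5-C9 breaks, so the nitrogen with its hydroxyl group moves from one end of the three-carbon chain to the other. C6-C3 drops to a single bond. C9-C6 rises to a double bond. O2 remains on C9, and each methyl group stays on the carbon that held it at the start.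

The structures give the bookkeeping and nothing about the height of the climb. For that a convention is needed: the level is B3LYP-D3(BJ)/def2-SVP in the gas phase and the energies are given in electronic energy, unless something else is named; a barrier is counted from the minimum at the reactant end of the path. The saddle point and the minima on both sides of it were optimised there, and every other level is a single point on those geometries.

Two questions are then open. How high is the barrier at each level? And by how much does the number move when the level changes while the geometries stay as they are?

To the first question the calculation gives a clear reply: on the geometries optimised at B3LYP-D3(BJ)/def2-SVP, the saddle point's and those of the minima on both sides, the barrier in electronic energy above the minimum at the reactant end of the path in the gas phase comes to 51.1 kcal/mol at B3LYP-D3(BJ)/def2-SVP, 51.2 kcal/mol at B3LYP/def2-SVP, 53.3 kcal/mol at M06-2X/def2-TZVP and 51.9 kcal/mol at ωB97M-V/def2-TZVP.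

What lies at the far end of the path? At the geometry's own level the calculation gives a reaction energy of 22.2 kcal/mol in electronic energy between the minima at the two ends of the path at B3LYP-D3(BJ)/def2-SVP in the gas phase. Next comes a reaction energy of 22.7 kcal/mol in electronic energy between the minima at the two ends of the path at B3LYP/def2-SVP//B3LYP-D3(BJ)/def2-SVP in the gas phase. With the next level in the row the calculation gives a reaction energy of 19.0 kcal/mol in electronic energy between the minima at the two ends of the path at M06-2X/def2-TZVP//B3LYP-D3(BJ)/def2-SVP in the gas phase. The remaining level yields a reaction energy of 19.3 kcal/mol in electronic energy between the minima at the two ends of the path at ωB97M-V/def2-TZVP//B3LYP-D3(BJ)/def2-SVP in the gas phase.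

Now the second question, level by level in the same order. As for the level that keeps the basis set of the geometry, set against B3LYP-D3(BJ)/def2-SVP, B3LYP/def2-SVP//B3LYP-D3(BJ)/def2-SVP moves the barrier, counted from the minimum at the reactant end of the path, by 0.2 kcal/mol, which counts as about the same, both in electronic energy in the gas phase. As for the next, set against B3LYP-D3(BJ)/def2-SVP, M06-2X/def2-TZVP//B3LYP-D3(BJ)/def2-SVP raises the barrier, counted from the minimum at the reactant end of the path, by 2.2 kcal/mol, both in electronic energy in the gas phase. As for the remaining one, set against B3LYP-D3(BJ)/def2-SVP, ωB97M-V/def2-TZVP//B3LYP-D3(BJ)/def2-SVP moves the barrier, counted from the minimum at the reactant end of the path, by 0.8 kcal/mol, which counts as about the same, both in electronic energy in the gas phase.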